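`O=[C:2]([CH:7]=[N+:4]=[N-:5])[CH2:6]Cc1cccc(Cl)c1`

C6-C7 has to be made, and C6-C2 and C7-N4 have to be broken, in the reaction `O=[C:2]([CH:7]=[N+:4]=[N-:5])[CH2:6]Cc1cccc(Cl)c1>>[N:5]#[N:4].O=[C:2]=[CH:7][CH2:6]Cc1cccc(Cl)c1`. The step drawn here, read from left to right, is a Wolff rearrangement. The reactant `[N-:5]=[N+:4]=[CH:7][C:2](=O)[CH2:6]Cc1cccc(Cl)c1` is a diazo ketone. Its carbonyl carbon C2 bears the oxygen, the methylene carbon C6 and the diazo carbon C7. C7 carries one hydrogen and is joined to N4, which has a formal positive charge and is bound in turn to N5, which has a formal negative charge. C6 begins a two-carbon chain that ends at a benzene ring with a chlorine atom in the meta position. N4 and N5 depart as `[N:5]#[N:4]`, in which N4-N5 rises to a triple bond. The other product, `O=[C:2]=[CH:7][CH2:6]Cc1cccc(Cl)c1`, is a ketene with no formal charges: C2-C7 rises to a double bond, C2 now bears two double bonds, one to oxygen and one to C7, and C7 bears the hydrogen and C6. Electronic energies in the gas phase, barriers from the reactant at its lowest located minimum; both levels on geometries from B3LYP-D3(BJ)/def2-SVP. This step's barrier is 44.7 kcal/mol at B3LYP/def2-SVP and 44.3 kcal/mol at B3LYP-D3(BJ)/def2-SVP: it moves by -0.4 kcal/mol. Its class, 107 steps computed alike, has a median of 0.0 kcal/mol for that change, with eight of ten from -0.8 kcal/mol to +0.7 kcal/mol: this step lies inside that span. The class's median move is small, 0.0 kcal/mol, so it is the allowance that counts; for a next step of this class computed alike, add the class's median to its barrier at B3LYP/def2-SVP and allow 0.8 kcal/mol either way for the barrier at B3LYP-D3(BJ)/def2-SVP: in the class itself that held for eight of ten or more of the steps. With nothing added this step's barriers at B3LYP/def2-SVP and at B3LYP-D3(BJ)/def2-SVP lie 0.4 kcal/mol apart; the class's median added gives a sum of 44.7 kcal/mol, 0.4 kcal/mol away: within the allowance. This step belongs to the 107 steps counted. B3LYP-D3(BJ)/def2-SVP puts this step's barrier too high: on the same geometries ωB97M-V/def2-TZVP gives 34.3 kcal/mol.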